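`C[C:8](=O)[N:2]1[NH+]=[C-:5]1`

Let us draw the ring of three atoms in which the bonds change at the saddle point: N2, C5 and C8. In the reactant `C[C:8](=O)[N:2]1[NH+]=[C-:5]1` the acetyl carbon C8 hangs on N2, and N2 is itself a member of a small ring with the protonated nitrogen and the carbon C5, which carries the formal negative charge. In the product `C[C:8](=O)[C:5]1=[N:2]N1` the same acetyl carbon is attached to C5. So the acyl group walks from one ring atom to its neighbour. Reading the drawings, C8-N2 breaks and C5-C8 forms, and C5-N2, drawn single on the left, rises to a double bond on the right, while the double bond between C5 and the NH nitrogen drops to a single bond. The formal charges of the reactant are gone in the product, and the ring keeps its two nitrogens and one carbon throughout.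

The whole step, written out, is `C[C:8](=O)[N:2]1[NH+]=[C-:5]1>>C[C:8](=O)[C:5]1=[N:2]N1`. The saddle point and the minima on both sides of it are optimised at B3LYP-D3(BJ)/def2-SVP, and every other level we look at is a single point on those structures.

What do we want to know at the whiteboard? How high is the climb for this acyl shift? And how much does that number move when we keep the structures and change the level? Does the dispersion term matter for a molecule of this size?

Before any number, our convention: energies are given in electronic energy at B3LYP-D3(BJ)/def2-SVP in the gas phase, unless something else is named, and a barrier is counted from the minimum at the reactant end of the path.

We take the levels by their names, the plain functional beside its dispersion-corrected form and then the other functional with the other basis set. For the climb, with the saddle point and the minima on both sides kept as optimised at B3LYP-D3(BJ)/def2-SVP, the barrier in electronic energy above the minimum at the reactant end of the path in the gas phase comes to 22.9 kcal/mol at B3LYP/def2-SVP, 22.1 kcal/mol at ωB97M-V/def2-TZVP and 23.1 kcal/mol at B3LYP-D3(BJ)/def2-SVP.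

Next the other end of the path, where the acetyl group has arrived on C5. The calculation gives a reaction energy of -19.7 kcal/mol in electronic energy between the minima at the two ends of the path at B3LYP/def2-SVP//B3LYP-D3(BJ)/def2-SVP in the gas phase. With the geometry's own level we find a reaction energy of -19.5 kcal/mol in electronic energy between the minima at the two ends of the path at B3LYP-D3(BJ)/def2-SVP in the gas phase. The remaining single points give a reaction energy of -18.1 kcal/mol in electronic energy between the minima at the two ends of the path at ωB97M-V/def2-TZVP//B3LYP-D3(BJ)/def2-SVP in the gas phase.

That leaves our question on the dispersion term, and here the calculation says that at B3LYP-D3(BJ)/def2-SVP, in electronic energy, the D3(BJ) dispersion term moves the barrier, counted from the minimum at the reactant end of the path, by 0.2 kcal/mol, which counts as about the same.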